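I read the groups off the drawing: `C/[CH:7]=[N+:9](/C)[O-:5].C[C:4](C)=[CH:1]CC#N>>C[C@@H:7]1[N:9](C)[O:5][C@H:1](CC#N)[C:4]1(C)C`. C7 carries a methyl group and one hydrogen. It is double-bonded to N9. N9 carries a methyl group and a positive formal charge. O5 sits on N9 with a negative formal charge. On the other partner, C4 carries two methyl groups. C1 carries one hydrogen and the cyanomethyl group.

The step drawn here, read from left to right, is a 1,3-dipolar cycloaddition of a nitrone to an alkene.

Two bonds form: C7-C4 and O5-C1. C7-N9 drops to a single bond. C4-C1 drops to a single bond. The product has a five-membered ring. At the transition state the reacting atoms form a ring of five atoms, and the path is exo.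

What should this cost? The forecaster reasoned that C7-C4 would have to form at a quaternary centre. It expected that to push the barrier up. The forecaster reasoned that trading two pi bonds for two sigma bonds would release energy. It expected the methyl groups on the new ring to make the outcome less exothermic than with an unsubstituted alkene.

I need an energy now: the level is ωB97M-V/def2-TZVP//B3LYP-D3(BJ)/def2-SVP in the gas phase, the energies are given in electronic energy and a barrier is counted from the separated molecules, unless something else is named. For this saddle point the calculation finds a barrier of 18.1 kcal/mol above the separated molecules, in electronic energy at ωB97M-V/def2-TZVP//B3LYP-D3(BJ)/def2-SVP in the gas phase. The blind forecast of 16.0 kcal/mol for the barrier in electronic energy above the separated molecules at ωB97M-V/def2-TZVP//B3LYP-D3(BJ)/def2-SVP in the gas phase came out 2.1 kcal/mol too low.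

I move on to the other kinds of energy. Zero-point energy is the vibrational energy a molecule keeps even in its lowest vibrational state. With that term I get a barrier of 20.1 kcal/mol above the separated molecules, in electronic energy with zero-point energy at ωB97M-V/def2-TZVP//B3LYP-D3(BJ)/def2-SVP in the gas phase. Enthalpy comes next, as a barrier of 19.1 kcal/mol above the separated molecules, in enthalpy at ωB97M-V/def2-TZVP//B3LYP-D3(BJ)/def2-SVP in the gas phase. Free energy brings a barrier of 34.6 kcal/mol above the separated molecules, in free energy (harmonic, 1 atm) at ωB97M-V/def2-TZVP//B3LYP-D3(BJ)/def2-SVP in the gas phase. For the low modes I note a barrier of 34.6 kcal/mol above the separated molecules, in free energy (low modes after Grimme, 1 atm) at ωB97M-V/def2-TZVP//B3LYP-D3(BJ)/def2-SVP in the gas phase. The standard state is my next switch, to a barrier of 32.7 kcal/mol above the separated molecules, in free energy (harmonic, 1 M) at ωB97M-V/def2-TZVP//B3LYP-D3(BJ)/def2-SVP in the gas phase. With both changes I land on a barrier of 32.7 kcal/mol above the separated molecules, in free energy (low modes after Grimme, 1 M) at ωB97M-V/def2-TZVP//B3LYP-D3(BJ)/def2-SVP in the gas phase.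

Now I hold the structures still and change the method. Keeping the structures of the saddle point and of the minima on both sides as B3LYP-D3(BJ)/def2-SVP gave them, the barrier in electronic energy above the separated molecules in the gas phase is 12.1 kcal/mol at B3LYP-D3(BJ)/def2-SVP, 13.5 kcal/mol at M06-2X/6-31G(d), 14.4 kcal/mol at ωB97X-D/def2-SVP, 20.2 kcal/mol at ωB97X-D/def2-TZVP and 18.1 kcal/mol at ωB97M-V/def2-TZVP. I take the shifts one at a time. One shift comes up straight away: from B3LYP-D3(BJ)/def2-SVP to M06-2X/6-31G(d)//B3LYP-D3(BJ)/def2-SVP the barrier, counted from the separated molecules, rises by 1.4 kcal/mol; both barriers are in electronic energy in the gas phase. A second one: from B3LYP-D3(BJ)/def2-SVP to ωB97X-D/def2-SVP//B3LYP-D3(BJ)/def2-SVP the barrier, counted from the separated molecules, rises by 2.3 kcal/mol; both barriers are in electronic energy in the gas phase. The third I note too: from B3LYP-D3(BJ)/def2-SVP to ωB97X-D/def2-TZVP//B3LYP-D3(BJ)/def2-SVP the barrier, counted from the separated molecules, rises by 8.1 kcal/mol; both barriers are in electronic energy in the gas phase.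

Where does the step lead? The path shows a reaction energy of -24.5 kcal/mol between the minima at the two ends of the path, in electronic energy at ωB97M-V/def2-TZVP//B3LYP-D3(BJ)/def2-SVP in the gas phase. The separate molecules give a reaction energy of -33.0 kcal/mol between the separate, relaxed molecules of the two sides, in electronic energy at ωB97M-V/def2-TZVP//B3LYP-D3(BJ)/def2-SVP in the gas phase. The blind forecast of -22.0 kcal/mol for the reaction energy in electronic energy between the separate, relaxed molecules of the two sides at ωB97M-V/def2-TZVP//B3LYP-D3(BJ)/def2-SVP in the gas phase came out 11.0 kcal/mol too high.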